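`O=[S:4]1(=O)[CH2:9][CH:3]=[CH:6][C@H:5]1Br>>O=[S:4]=O.Br/[CH:5]=[CH:6]\[CH:3]=[CH2:9]`

`O=[S:4]1(=O)[CH2:9][CH:3]=[CH:6][C@H:5]1F>>O=[S:4]=O.F/[CH:5]=[CH:6]\[CH:3]=[CH2:9]`

As drawn, from left to right, either reaction is a cheletropic loss of sulfur dioxide from a 3-sulfolene to a diene.

What stays the same in the bromo member and the fluoro member is the ring skeleton: each reactant is a five-membered ring of one sulfur atom and four carbon atoms. The sulfur atom S4 bears two oxygen atoms and is bonded to the methylene carbon C9 and to C5, while C3 and C6 lie between those two carbons and share the ring's double bond. Two bonds break, C9-S4 and C5-S4. In the carbon chain, C9-C3 rises to a double bond, C6-C5 rises to a double bond, and C3-C6 drops to a single bond. The one group that is changed is the halogen on C5, bromine in the bromo member and fluorine in the fluoro member. It sits directly on an atom that loses a bond to sulfur. The products are sulfur dioxide in both reactions and a diene, a chain of C5, C6, C3 and C9 with the halogen on the end carbon C5 and a methylene end at C9.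

No structure is optimised anew for the other kind of energy: geometries and harmonic frequencies are those of B3LYP-D3(BJ)/def2-SVP; the barriers are given at B3LYP-D3(BJ)/def2-SVP, in the gas phase, all of them; gaps of 1.0 kcal/mol or less are left uncalled; a barrier means, for both members, the height above the reactant at its lowest located minimum; zero-point-corrected means that the zero-point energy of the harmonic vibrations is added to the electronic energy.

In electronic energy the calculation gives 21.7 kcal/mol for the bromo member and 17.5 kcal/mol for the fluoro member: the fluoro member has the lower barrier, by 4.2 kcal/mol.

The bromo member comes to a barrier of 19.6 kcal/mol in the zero-point-corrected energy, the fluoro member to one of 15.7 kcal/mol; between the two lies a gap of 3.9 kcal/mol, the fluoro member being the lower.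

The change from electronic energy to the zero-point-corrected energy moves the bromo member's barrier by -2.1 kcal/mol and the fluoro member's by -1.8 kcal/mol; the gap, the fluoro member's barrier less the bromo member's, goes from -4.2 kcal/mol to -3.9 kcal/mol: a move of 0.3 kcal/mol.

For the 397 pairs counted in this class, which 293 reactions make up, the sizes of the moves have these medians: 1.9 kcal/mol for a barrier, 0.2 kcal/mol for a gap; for eight of ten gaps the move is 0.3 kcal/mol or less; 225 of the pairs have a gap that is called in electronic energy: in the zero-point-corrected energy the order is kept in 211 of these, turned round in none and too close to call in 14; this pair is among those counted.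

If a further pair of this class is in question, what the gap is in electronic energy serves as the estimate in the zero-point-corrected energy, and eight of ten stay within 0.3 kcal/mol of that; against a gap's 0.2 kcal/mol, a barrier's own median move is 1.9 kcal/mol: twice as much or more; how true the harmonic treatment is lies outside these numbers.

With 0.3 kcal/mol, the move of this pair's gap lies within the allowance of 0.3 kcal/mol; the fluoro member has the lower barrier in electronic energy and in the zero-point-corrected energy alike: the order holds.

How often such an estimate holds was counted on some computed cases of the class; for further cases it may hold less often.

On the same geometries the more reliable ωB97M-V/def2-TZVP gives electronic barriers of 36.3 kcal/mol for the bromo member and 31.9 kcal/mol for the fluoro member.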